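The bonds to be made and broken are read from the reaction as drawn, `C[C:8](=[CH2:9])[C:1](C)(C)[CH:2](N)[CH2:5]O>>C[C:8]([CH3:9])=[C:1](C)C.N/[CH:2]=[CH:5]\O`: C9-H5 forms, while H5-C5 and C1-C2 break. The bonds that change in this step: a carbon-hydrogen bond forms, a carbon-carbon bond breaks, a carbon-hydrogen bond breaks, two carbon-carbon single bonds become double bonds and a carbon-carbon double bond becomes a single bond; the members of its class, steps that start from one molecule, drawn from two public data sets and recomputed here, share this pattern. Of a structure only the changing bonds, and which of them have an atom in common, decide on membership; 10 non-hydrogen atoms is the largest member's size. The reactant is an open-chain amino alcohol with a terminal alkene. Its chain runs from the methylene end C9 through the double bond to C8, on to C1, then to C2 and C5. C8 carries one methyl group besides its two chain neighbours. C1 is a quaternary carbon with two methyl groups, bonded to C8 and C2, and it bears no hydrogen. C2 carries the amino group and one hydrogen. C5 is a methylene carbon that carries the hydroxyl group, and H5 is one of its two hydrogens. At the saddle point the reacting atoms H5, C5, C2, C1, C8 and C9 form a ring of six atoms. Breaking C1-C2 divides the eight-carbon skeleton into a six-carbon fragment and a two-carbon fragment, and each fragment is an alkene. In the hydrocarbon `C[C:8]([CH3:9])=[C:1](C)C`, C1-C8 rises to a double bond and C9-C8 drops to a single bond, which leaves C9 as a methyl group that holds the former H5. In the enol `N/[CH:2]=[CH:5]\O`, C5-C2 rises to a double bond, with the hydroxyl group on C5 and the amino group on C2 drawn cis to each other. Counted from the minimum at the reactant end of the path: electronic energies, gas phase, geometries from B3LYP-D3(BJ)/def2-SVP throughout. Between M06-2X/def2-TZVP and ωB97M-V/def2-TZVP this step's barrier moves by +1.8 kcal/mol: from 54.4 kcal/mol to 56.2 kcal/mol. Its class, 50 steps computed alike, has a median of +1.3 kcal/mol for that change, with eight of ten from -0.1 kcal/mol to +2.0 kcal/mol: this step lies inside that span. Here the allowance outweighs the class's median move, +1.3 kcal/mol; what carries over to a next step computed alike is the barrier at M06-2X/def2-TZVP plus the class's median, with an allowance of 1.4 kcal/mol, as an estimate of the barrier at ωB97M-V/def2-TZVP: in the class itself that held for eight of ten or more of the steps. With nothing added this step's barriers at M06-2X/def2-TZVP and at ωB97M-V/def2-TZVP lie 1.8 kcal/mol apart; once the median is added the distance is 0.5 kcal/mol (the sum: 55.7 kcal/mol): within the allowance. The 50 steps counted include this step.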